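`N[C:9](C/[CH:8]=[CH:4]/O)=[O:5]`

The ring of atoms in which the bonds change is, at the saddle point of this step, a ring of four atoms, C4, C8, C9 and O5, and the step is drawn as `N[C:9](C/[CH:8]=[CH:4]/O)=[O:5]>>N[C@:9]12C[C@H:8]1[C@H:4](O)[O:5]2`. The bonds that change in this step: a carbon-carbon bond forms, a carbon-oxygen bond forms, a carbon-carbon double bond becomes a single bond and a carbon-oxygen double bond becomes a single bond; the members of its class, steps that start from one molecule, drawn from a public data set and recomputed here, share this pattern. Of a structure only the changing bonds, and which of them have an atom in common, decide on membership; 9 non-hydrogen atoms is the largest member's size. The reactant is an open chain with a different function at each end. At one end stands a primary amide: C9 carries the amino group, holds O5 by a double bond and is attached to a methylene carbon. At the other end stands an enol: the methylene carbon is attached to C8, C8 is doubly bonded to C4, and C4 carries a hydroxyl group. Each of these two alkene carbons bears one hydrogen, and the double bond is drawn trans. C9-C8 forms, C4-O5 forms, C4-C8 drops to a single bond and C9-O5 drops to a single bond. The product is a fused bicycle in which the new C9-C8 bond is shared by two rings: a three-membered carbon ring closed through the methylene carbon, and an oxygen ring running through C9, C8, C4 and O5. C9 now bears the amino group and the ring oxygen O5, which bridges it to C4. C4, bonded to the hydroxyl oxygen and to O5, is a hemiacetal carbon. Measured from the minimum at the reactant end of the path, the two barriers share one level, B3LYP-D3(BJ)/def2-SVP in the gas phase, which also gave geometries and harmonic frequencies; in this class one molecule passes through the saddle point. Vibrations keep half a quantum each even at absolute zero: the zero-point energy; its change on the way to the saddle point goes into the barrier. A correction of -1.0 kcal/mol leads from this step's barrier of 62.6 kcal/mol in electronic energy to 61.6 kcal/mol with zero-point energy. In the 107 steps counted for this class the median correction is -1.6 kcal/mol, four in five from -2.5 kcal/mol to -1.0 kcal/mol; this step's correction lies at the upper end of that range. A margin of 0.9 kcal/mol around the electronic barrier less 1.6 kcal/mol took in at least four in five of these steps: keep it for a further step. Applied here the rule yields 61.0 kcal/mol, the calculation 61.6 kcal/mol; that leaves 0.6 kcal/mol, which is inside the margin.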